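In `O=C(C(F)(F)F)[C:8]#[N+:2][S-:5].FC(F)(F)Oc1ccc([C:7]#[N:3])cc1>>O=C(C(F)(F)F)[c:8]1[n:2][s:5][c:7](-c2ccc(OC(F)(F)F)cc2)[n:3]1` the bonds to be made are C8-N3 and S5-C7, and neither of the two bonds whose order changes, C8-N2 and N3-C7, is broken outright. The step drawn here, read from left to right, is a 1,3-dipolar cycloaddition of a nitrile sulfide to a nitrile.

The nitrile sulfide `O=C(C(F)(F)F)[C:8]#[N+:2][S-:5]` offers a chain of three atoms: C8 is triply bonded to N2, and N2 is singly bonded to S5. As drawn, N2 carries a positive formal charge and S5 a negative one. S5 is the terminal atom of the chain and bears no substituent. At the other end, C8 is attached to a carbonyl carbon that also bears a trifluoromethyl group, and this trifluoroacetyl group is the one substituent of the nitrile sulfide. The nitrile `FC(F)(F)Oc1ccc([C:7]#[N:3])cc1` brings a cyano group, in which C7 is triply bonded to the terminal atom N3. C7 is attached to a benzene ring, and that ring carries a trifluoromethoxy group para to the cyano group. The two new bonds join the ends of the chain to the two atoms of the cyano group: C8 to N3, and S5 to C7. N2 gains no new partner.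

The product `O=C(C(F)(F)F)[c:8]1[n:2][s:5][c:7](-c2ccc(OC(F)(F)F)cc2)[n:3]1` holds a new five-membered ring of two carbons, two nitrogens and one sulfur. In this ring, C8 bears the trifluoroacetyl group and C7 bears the aryl ring, while N2, N3 and S5 carry no substituent. C8-N2 and N3-C7, triple as drawn in the reactants, are ring bonds here, and the formal charges are gone.

On geometries from B3LYP-D3(BJ)/def2-SVP throughout: electronic energies in the gas phase, with barriers from the separated molecules. Between B3LYP-D3(BJ)/def2-SVP and ωB97M-V/def2-TZVP this step's barrier moves by +3.8 kcal/mol: from 3.7 kcal/mol to 7.5 kcal/mol. Over 32 steps of the class, computed alike, that change has a median of +3.6 kcal/mol; its middle eight tenths run from +2.9 kcal/mol to +4.1 kcal/mol: this step lies inside that span. In eight of ten or more of these steps the class's median, added to the barrier at B3LYP-D3(BJ)/def2-SVP, gave the barrier at ωB97M-V/def2-TZVP to within 0.7 kcal/mol: on a next step of the class computed alike allow for that much. For this step too the sum came within the allowance: 7.3 kcal/mol, 0.2 kcal/mol from its barrier at ωB97M-V/def2-TZVP; taken as it is, the barrier at B3LYP-D3(BJ)/def2-SVP misses that at ωB97M-V/def2-TZVP by 3.8 kcal/mol; this step is itself among the 32 steps counted.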